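`CC(C)C[C@H:8]1[CH:1]=[CH:4][CH2:3][S:9]1(=O)=O`

What does exchanging the isobutyl group on C8 of `CC(C)C[C@H:8]1[CH:1]=[CH:4][CH2:3][S:9]1(=O)=O` for the tert-butyl group of `CC(C)(C)[C@@H]1C=CCS1(=O)=O` do to the barrier for loss of sulfur dioxide?

Each reactant is a five-membered ring in which a sulfur carrying two oxygens is bonded to two ring carbons, and a double bond joins the remaining two. The sulfur is S9, the carbons bonded to it are C8 and C3, and C1 and C4 carry the double bond. The step is `CC(C)C[C@H:8]1[CH:1]=[CH:4][CH2:3][S:9]1(=O)=O>>CC(C)C/[CH:8]=[CH:1]/[CH:4]=[CH2:3].O=[S:9]=O`, and C8-S9 and C3-S9 break in it. The varied group sits on C8, an atom that loses its bond to S9. In the isobutyl member a methylene stands between C8 and the branching carbon; in the tert-butyl member the quaternary carbon is bonded to C8 directly.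

The forecaster reasoned that the two alkyl groups were nearly equivalent electronically. It pictured the three tert-butyl methyls pressed against the oxygens on S9 in the reactant. It expected that pressure to ease as C8-S9 stretched and C8 flattened. It argued that the isobutyl spacer would avoid this pressure in the reactant already. It reasoned that the tert-butyl group would swing away from the departing sulfur dioxide. The forecaster concluded that the tert-butyl member would have the lower barrier, and it guessed a size for the gap between the two.

Unless something else is named, an energy here is an electronic energy at ωB97M-V/def2-TZVP on geometries from B3LYP-D3(BJ)/def2-SVP in the gas phase, and a barrier is counted from the reactant at its lowest located minimum. The order of the two barriers comes first: the blind forecast that the tert-butyl member would have the lower barrier holds: the barrier in electronic energy above the reactant at its lowest located minimum at ωB97M-V/def2-TZVP//B3LYP-D3(BJ)/def2-SVP in the gas phase for the tert-butyl member, 31.0 kcal/mol, is lower than that for the isobutyl member, 32.2 kcal/mol. Across the pair, the barrier in electronic energy above the reactant at its lowest located minimum at ωB97M-V/def2-TZVP//B3LYP-D3(BJ)/def2-SVP in the gas phase of the isobutyl member lies 1.2 kcal/mol above that of the tert-butyl member. The blind forecast of 1.5 kcal/mol for the gap by which the tert-butyl member would lie below the other, both barriers taken in electronic energy above the reactant at its lowest located minimum at ωB97M-V/def2-TZVP//B3LYP-D3(BJ)/def2-SVP in the gas phase, came out 0.3 kcal/mol too large, which counts as a hit.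

The transition states come next. By bond order is meant the Wiberg bond order in the IAO basis, by charge the IAO charge, at B3LYP-D3(BJ)/def2-SVP. The varied group stands on C8. The bonds to ask about are C8-S9 and then C3-S9. C8-S9 and C3-S9 are about equally far along at the transition state of the tert-butyl member. How evenly do the two bonds change in each member? The synchronicity at the transition state of the tert-butyl member, 0.96, is larger than that at the transition state of the isobutyl member, 0.84. Next come the reacting atoms. The two members are about the same in the mean share of their change in bond order that the two breaking bonds have made, the charge on C8, the charge on C3 and the charge on S9, all at the transition state. Along the path, the transition state is central in both members.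

Each member ends as a diene and sulfur dioxide. The reaction energy in electronic energy between the separate, relaxed molecules of the two sides at ωB97M-V/def2-TZVP//B3LYP-D3(BJ)/def2-SVP in the gas phase for the isobutyl member, 17.1 kcal/mol, is higher than that for the tert-butyl member, 16.0 kcal/mol. The method of the geometries themselves closes the comparison: the barrier in electronic energy above the reactant at its lowest located minimum at B3LYP-D3(BJ)/def2-SVP in the gas phase for the tert-butyl member, 18.3 kcal/mol, and that for the isobutyl member, 19.2 kcal/mol, are about the same.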